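The bonds to be made and broken are named by the atom labels of the step as drawn: `C[C@@]1([N+](=O)[O-])C[C@@H:9]2[C:6](=O)[O:7][C@H:4]1[CH:2]=[CH:1]2>>O=[C:6]=[O:7].C[C@@]1([N+](=O)[O-])C[CH:9]=[CH:1][CH:2]=[CH:4]1`. As drawn, from left to right, this step is a retro-Diels-Alder loss of carbon dioxide from the bicyclic adduct of a 2-pyrone and an alkene. Two bonds break, C9-C6 and C4-O7, and no pair of atoms that is unbonded in the reactant is joined on the product side. The reactant `C[C@@]1([N+](=O)[O-])C[C@H:9]2[CH:1]=[CH:2][C@@H:4]1[O:7][C:6]2=O` is a bicyclic molecule whose bridgeheads are C9 and C4, each bearing one hydrogen. Three bridges of two atoms link them: C6 and O7, which belong to an ester group with its carbonyl oxygen on C6; C1 and C2, joined by a double bond; and a methylene carbon on C9, bonded to a ring carbon on C4 that bears a methyl group and a nitro group. One product, `O=[C:6]=[O:7]`, is carbon dioxide, made up of C6, O7 and the carbonyl oxygen, and in it O7-C6 rises to a double bond. The other product, `C[C@]1([N+](=O)[O-])[CH:4]=[CH:2][CH:1]=[CH:9]C1`, is a six-membered carbon ring. In this ring C9-C1 and C2-C4 rise to double bonds, and C1-C2 drops to a single bond. By reaction energy is meant the difference between the separate, relaxed molecules of the two sides; the energies are electronic, in the gas phase; one set of geometries, optimised at B3LYP-D3(BJ)/def2-SVP, serves both levels. This step's reaction energy reads -5.8 kcal/mol at B3LYP-D3(BJ)/def2-SVP and -4.3 kcal/mol at ωB97M-V/def2-TZVP, a shift of +1.5 kcal/mol. In this class, with 384 steps counted, shifts run from +0.7 kcal/mol to +2.7 kcal/mol in eight cases of ten, with a median of +1.5 kcal/mol; among those counted, this step lies inside that span. As to a further step of the class, the estimate of the reaction energy at ωB97M-V/def2-TZVP is the value at B3LYP-D3(BJ)/def2-SVP plus 1.5 kcal/mol, usually to within 1.2 kcal/mol (how far the span above reaches from its median); such a margin covers the move from one level to the other and says nothing of the error left at the second. On this step -5.8 kcal/mol plus 1.5 kcal/mol gives -4.3 kcal/mol, which is the value computed at ωB97M-V/def2-TZVP to the tenth.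

How often such an estimate holds was counted on some computed cases of the class; for further cases it may hold less often.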